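In `N#CC[C:2]1=[CH:1][CH2:5][C:9]1=O>>N#CC[C:2]([CH:1]=[CH2:5])=[C:9]=O`, C9-C5 breaks, C9-C2 rises to a double bond, C1-C5 rises to a double bond and C2-C1 drops to a single bond. No new pair of atoms is joined: the four-membered ring of the reactant opens into a chain, C9 keeps its oxygen, and the side chain with the cyano group stays on C2. As drawn, from left to right, this step is an electrocyclic ring opening of a cyclobutenone to a vinylketene.

The saddle point and the minima on both sides were optimised at B3LYP-D3(BJ)/def2-SVP, and each further level here is a single point on those geometries. Two questions are open. How high does the barrier stand at each level, and on which side of zero does the reaction energy fall?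

Barriers are counted from the reactant at its lowest located minimum; unless something else is named they are given in electronic energy, in the gas phase, at B3LYP-D3(BJ)/def2-SVP.

What does the geometry's own level give? The calculation arrives at a 27.7 kcal/mol barrier in electronic energy above the reactant at its lowest located minimum at B3LYP-D3(BJ)/def2-SVP in the gas phase. Between the two sides of the step stands a reaction energy in electronic energy between the separate, relaxed molecules of the two sides at B3LYP-D3(BJ)/def2-SVP in the gas phase that comes to -1.1 kcal/mol.

What comes out when the functional stays and the basis set changes? The step now has a 26.4 kcal/mol barrier in electronic energy above the reactant at its lowest located minimum at B3LYP-D3(BJ)/def2-TZVP//B3LYP-D3(BJ)/def2-SVP in the gas phase. On the same geometries its two sides show a reaction energy in electronic energy between the separate, relaxed molecules of the two sides at B3LYP-D3(BJ)/def2-TZVP//B3LYP-D3(BJ)/def2-SVP in the gas phase that comes to -3.1 kcal/mol. Set against B3LYP-D3(BJ)/def2-SVP, B3LYP-D3(BJ)/def2-TZVP//B3LYP-D3(BJ)/def2-SVP lowers the barrier, counted from the reactant at its lowest located minimum, by 1.3 kcal/mol, both in electronic energy in the gas phase.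

What does a second functional give on the first of these two basis sets? Here the step has a 30.7 kcal/mol barrier in electronic energy above the reactant at its lowest located minimum at PBE0-D3(BJ)/def2-SVP//B3LYP-D3(BJ)/def2-SVP in the gas phase. Its two sides are set apart by a reaction energy in electronic energy between the separate, relaxed molecules of the two sides at PBE0-D3(BJ)/def2-SVP//B3LYP-D3(BJ)/def2-SVP in the gas phase that comes to 4.0 kcal/mol. Set against B3LYP-D3(BJ)/def2-SVP, PBE0-D3(BJ)/def2-SVP//B3LYP-D3(BJ)/def2-SVP raises the barrier, counted from the reactant at its lowest located minimum, by 3.1 kcal/mol, both in electronic energy in the gas phase.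

And the second functional on the second basis set? On the same geometries the step has a 29.5 kcal/mol barrier in electronic energy above the reactant at its lowest located minimum at PBE0-D3(BJ)/def2-TZVP//B3LYP-D3(BJ)/def2-SVP in the gas phase. With it comes a reaction energy in electronic energy between the separate, relaxed molecules of the two sides at PBE0-D3(BJ)/def2-TZVP//B3LYP-D3(BJ)/def2-SVP in the gas phase that comes to 2.6 kcal/mol. Set against B3LYP-D3(BJ)/def2-SVP, PBE0-D3(BJ)/def2-TZVP//B3LYP-D3(BJ)/def2-SVP raises the barrier, counted from the reactant at its lowest located minimum, by 1.8 kcal/mol, both in electronic energy in the gas phase.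

A third functional appears on the second basis set alone. What stands there for the same saddle point? The calculation has a 30.3 kcal/mol barrier in electronic energy above the reactant at its lowest located minimum at M06-2X/def2-TZVP//B3LYP-D3(BJ)/def2-SVP in the gas phase. Beside it stands a reaction energy in electronic energy between the separate, relaxed molecules of the two sides at M06-2X/def2-TZVP//B3LYP-D3(BJ)/def2-SVP in the gas phase that comes to -0.8 kcal/mol. Set against B3LYP-D3(BJ)/def2-SVP, M06-2X/def2-TZVP//B3LYP-D3(BJ)/def2-SVP raises the barrier, counted from the reactant at its lowest located minimum, by 2.6 kcal/mol, both in electronic energy in the gas phase.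

A fourth functional appears on the first basis set alone. What remains to be read for the breaking of C9-C5 there? On those geometries the step has a 32.8 kcal/mol barrier in electronic energy above the reactant at its lowest located minimum at ωB97X-D/def2-SVP//B3LYP-D3(BJ)/def2-SVP in the gas phase. For the two sides there comes a reaction energy in electronic energy between the separate, relaxed molecules of the two sides at ωB97X-D/def2-SVP//B3LYP-D3(BJ)/def2-SVP in the gas phase that comes to 3.9 kcal/mol. Set against B3LYP-D3(BJ)/def2-SVP, ωB97X-D/def2-SVP//B3LYP-D3(BJ)/def2-SVP raises the barrier, counted from the reactant at its lowest located minimum, by 5.1 kcal/mol, both in electronic energy in the gas phase.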